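The question is which bonds change in `c1coc(-c2ccc[c:8]([N+:6]#[C-:2])c2)c1>>c1coc(-c2ccc[c:8]([C:2]#[N:6])c2)c1` and how high the barrier of that step is.

C8-C2 forms and C8-N6 breaks: one bond is made and one bond is lost. In the reactant `[C-:2]#[N+:6][c:8]1cccc(-c2ccco2)c1`, C8 is a carbon of the benzene ring and carries the isocyano group through N6, and C2 is the terminal carbon of that group. As drawn, N6 bears a formal positive charge and C2 a formal negative charge. In the product `[N:6]#[C:2][c:8]1cccc(-c2ccco2)c1`, C8 carries the cyano group through C2, N6 is the terminal atom, and neither atom bears a formal charge. The two atoms of the group are joined by a triple bond on both sides of the arrow, so the group stays whole and ends up attached by its other end.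

Atom for atom, the two sides have the same composition, so this is an isomerisation with one molecule on each side. The benzene ring has six carbons and the furan ring is five-membered, with one oxygen; a single bond joins the two rings, at the furan carbon next to the oxygen. No bond of either ring appears among the changes, and the bond between the rings stays as drawn. Seen from C8, one neighbour is exchanged: the bond to nitrogen gives way to a bond to carbon, and its two ring bonds remain. One ring carbon lies between C8 and the carbon that bears the furan ring, on both sides of the arrow, so the meta relation of the two substituents stays. The height of the saddle point between these two structures is what the question asks for.

Energies are electronic, at B3LYP-D3(BJ)/def2-SVP; the barrier is counted from the minimum at the reactant end of the path; each number in a solvent rests on single points at the gas-phase geometries and is set against the gas phase; 0.5 kcal/mol or less counts as about the same. The step has, in the calculation, a barrier of 42.2 kcal/mol in the gas phase. In the conductor-like model acetonitrile raises the barrier by 0.3 kcal/mol and toluene raises it by 0.2 kcal/mol: both count as about the same as in the gas phase. In SMD acetonitrile lowers the barrier by 0.5 kcal/mol and toluene lowers it by 0.3 kcal/mol: both count as about the same as in the gas phase. For acetonitrile SMD leaves the barrier 0.8 kcal/mol below the conductor-like model's, the larger of the two gaps between the models. By charge is meant the IAO charge. C8 is the benzene ring carbon that carries the group, N6 is the nitrogen of the group and C2 is its carbon, and at these atoms C8-N6 breaks and C8-C2 forms. Signs aside, the labelled atoms bear about as much charge at the transition state as at the reactant end of the path. Of every 100 steps computed alike whose labelled atoms bear about as much charge, signs aside, at the transition state, acetonitrile in the conductor-like model lowers the barrier in 51, leaves it about the same in 33 and raises it in 16: this step is one of the 33 with about the same barrier; in SMD acetonitrile leaves this step's barrier about the same.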